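How far along its path does the saddle point of this step lie, and does it stand with the rest of its class?

Good question, and we will take it slowly. Begin at the reactant end of the path, before any bond has started to change, with the reaction as drawn: `C[C:3](C(F)(F)F)=[CH2:9].FC(F)(F)[C:10](=[O:6])[O:7][OH:4]>>C[C@:3]1(C(F)(F)F)[CH2:9][O:4]1.FC(F)(F)[C:10]([OH:6])=[O:7]`. The step drawn here, read from left to right, is an epoxidation of an alkene by a peracid (the Prilezhaev reaction).

Look at the two molecules on the left. The alkene is `[CH2:9]=[C:3](C)C(F)(F)F`. Its double bond joins C9 and C3. C9 is a methylene end, carrying two hydrogens. C3 carries two groups, a methyl group and a trifluoromethyl group, and no hydrogen. The peracid is `[O:6]=[C:10]([O:7][OH:4])C(F)(F)F`. Read it along its chain: a trifluoromethyl group sits on C10, C10 is double-bonded to O6 and single-bonded to O7, O7 is joined to O4, and O4 carries H4. The two atoms O7 and O4 make up the peroxide link, with H4 at its end.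

Now turn to the right side. One product is `C[C@:3]1(C(F)(F)F)[CH2:9][O:4]1`. This product is an epoxide, a three-membered ring of two carbons and one oxygen. In it O4 is bonded to both C9 and C3, and C3 keeps its methyl group and its trifluoromethyl group. The other product is `[O:7]=[C:10]([OH:6])C(F)(F)F`, where the former H4 sits on O6 and O7 is the carbonyl oxygen of the acid.

Compare the two sides bond by bond. Three bonds form: C9-O4, C3-O4 and H4-O6. Two bonds break: O4-H4 and O4-O7. Three further bonds stay in place and change their order: C9-C3 drops to a single bond, O7-C10 rises to a double bond, and C10-O6 drops to a single bond. Follow the atoms as well: O4 leaves O7 and ends up on both alkene carbons, while H4 leaves O4 and ends up on O6. All of this belongs to the same step, and the trifluoromethyl group on C10 and the two groups on C3 are carried through unchanged.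

Energies are electronic, at B3LYP-D3(BJ)/def2-SVP in the gas phase, counted from the complex of the two partners; how far a bond has come means the share made of its change in Wiberg bond order between the path's two ends. The step has a barrier of 18.3 kcal/mol and a reaction energy of -57.4 kcal/mol. The saddle point has C9-O4 at 2.08 Å (bond order 0.32), C3-O4 at 2.04 Å (bond order 0.29), H4-O6 at 1.66 Å (bond order 0.14), O4-H4 at 1.01 Å (bond order 0.71) and O4-O7 at 1.84 Å (bond order 0.51). The 120 steps of its class, computed alike, have a median of 28% for how far the several forming and breaking bonds have come at the saddle point, and eight of ten lie between 23% and 32%; here it is 27% on the mean: this step lies inside that span. These steps split at their median reaction energy, -52.6 kcal/mol: the more downhill half has its saddle points at a median of 27%, the other half at 29%: in this class the bonds have come less far at the saddle points of the more downhill steps; this step is of the more downhill half. Its class beside two others computed alike, in the order of their median reaction energies; each gives that median and the median of how far the bonds have come at the saddle points: this step's class, 120 steps: -52.6 kcal/mol, 28%; a 4 pi electrocyclic ring closure of a pentadienyl cation, 43 steps: -19.5 kcal/mol, 29%; an ester pyrolysis (syn elimination of an acid from a carboxylic or carbonic ester), 54 steps: +9.6 kcal/mol, 53%. Eight of ten or more of the steps of this step's class keep within 5 points of its median; allow for as much on a next step of the class; less far the more downhill that next step is.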